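`CC[C:1]#[N+:5][CH2-:9].COC[C:3]#[N:2]>>CC[C:1]1=[N:5][CH2:9][N:2]=[C:3]1COC`

`CC[C:1]#[N+:5][CH2-:9].CCC[C:3]#[N:2]>>CCC[C:3]1=[N:2][CH2:9][N:5]=[C:1]1CC`

One class holds both reactions shown: taken from left to right as drawn, either one is a 1,3-dipolar cycloaddition of a nitrile ylide to a cyano group.

The one change from the methoxymethyl member to the propyl member is a single atom in the chain on C3: past the methylene group attached to C3, the chain carries an oxygen atom in the methoxymethyl member and a carbon atom in the propyl member. On the left-hand side of each reaction stand two molecules: the nitrile ylide, with an ethyl group on C1, a positive N5 and a negative C9, and the partner whose cyano group is made up of C3 and N2. On the right-hand side stands one molecule, a five-membered ring with no formal charges. Its ring atoms run C1, N5, C9, N2, C3 and back to C1. Two bonds are new in both members: C1-C3 forms and C9-N2 forms. No bond is gone outright. C3-N2, a triple bond on the left, is a double bond on the right, and the triple bond at N5 is likewise drawn double. The changed group sits directly on C3, an atom whose bonds change: on the cyano carbon at the left, on a ring carbon at the right. The atom that differs is separated from C3 by the methylene group.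

Lower means further towards the negative; at 1.0 kcal/mol or less apart, two reaction energies are too close to call; one definition serves both members: right-hand side less left-hand side, taken between the separate, relaxed molecules of the two sides; only the medium changes; the reaction energies stay electronic and at B3LYP-D3(BJ)/def2-SVP; structures are not part of the comparison: reactants and products are the gas-phase ones in both media.

In the gas phase the methoxymethyl member shows a reaction energy of -64.5 kcal/mol, the propyl member one of -61.7 kcal/mol; the two differ by 2.8 kcal/mol, with the methoxymethyl member the lower.

The reaction energies in a conductor-like polarizable continuum model of toluene are -63.1 kcal/mol (the methoxymethyl member) and -60.1 kcal/mol (the propyl member); the methoxymethyl member's reaction energy is the lower of the two, by 3.0 kcal/mol.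

The difference, the propyl member's reaction energy less the methoxymethyl member's, is itself a reaction energy: that of a formal exchange, the propyl member's reaction run forwards and the methoxymethyl member's run backwards.

The step from the gas phase to the conductor-like model of toluene changes the reaction energy of the methoxymethyl member by +1.4 kcal/mol and that of the propyl member by +1.6 kcal/mol; the difference was +2.8 kcal/mol and becomes +3.0 kcal/mol: a change of 0.2 kcal/mol.

For this class the count runs over 38 pairs, which draw on 30 reactions: this change of medium shifts a reaction energy by 1.2 kcal/mol and the difference within a pair by 0.2 kcal/mol, median sizes; in eight pairs out of ten the difference changes by at most 1.0 kcal/mol; a lower member can be named in the gas phase in 27 pairs: in the conductor-like model of toluene the same member is lower in 24, the other in none, and the call is too close in 3; this pair is part of that count.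

If the pair is a new one of this class, estimate the difference in the conductor-like model of toluene by the one in the gas phase; eight times out of ten the two lie within 1.0 kcal/mol; the ranking is kept in 24 of 27 ranked pairs; one reaction energy alone shifts by 1.2 kcal/mol in the median, at least double the 0.2 kcal/mol of a difference; the counts compare one setting with the other and give no verdict on the continuum model.

This pair: a change of 0.2 kcal/mol in the difference, within the 1.0 kcal/mol that covers eight pairs in ten; the ranking is the same both times: the methoxymethyl member lies lower in the gas phase and in the conductor-like model of toluene.

How often such an estimate holds was counted on some computed cases of the class; for further cases it may hold less often.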